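As a bench chemist I start with the drawing: `C[C:6]#[N+:7][CH2-:1].C/[CH:8]=[N:2]/c1ccccc1>>C[C:6]1=[N:7][CH2:1][N:2](c2ccccc2)[C@H:8]1C`. A methyl group sits on C6, and N7 next to it wears a formal plus charge. C1, on the other side of N7, is a methylene end with a formal minus charge. In the other molecule C8 carries a methyl group and a hydrogen, and N2 carries a phenyl ring.

As drawn, from left to right, this step is a 1,3-dipolar cycloaddition of a nitrile ylide to an imine. Partner A is `[CH2-:1][N+:7]#[C:6]C`, which bears C1, C6 and N7, and partner B is `C/[CH:8]=[N:2]/c1ccccc1`, which bears N2 and C8.

Two bonds form: C6-C8 and C1-N2. C8-N2 drops to a single bond, and C6-N7 drops from a triple to a double bond. The product has a ring of five atoms, with the phenyl ring on one of its nitrogens and a methyl group on each of two ring carbons. To follow these bonds along the path, note that the bond orders are of Wiberg's kind, in the IAO basis and the charges are IAO charges, at B3LYP-D3(BJ)/def2-SVP.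

How long are the new bonds at the transition state, and which of them has come further? Which partner gives electrons to the other? What does it cost to bend each partner into shape, and how high is the climb?

Start with the geometry. The optimised transition state has lengths of 2.17 Å for C6-C8 and 2.57 Å for C1-N2 at the transition state. The finished ring has C6-C8 measuring 1.52 Å at the product end of the path and C1-N2 measuring 1.46 Å.

Now the progress of each new bond. C6-C8 has covered 34% of the way to its product bond order at the transition state, and C1-N2 has covered 16% of the way to its product bond order. At the transition state, C6-C8 is further along than C1-N2. The two forming bonds have made 25% of their change in bond order on average at the transition state, and the transition state is early. What has happened by this point to C8-N2 and C1-N7, the bonds already present in the drawing? The structure shows C8-N2 with a bond order of 1.55 at the transition state and C1-N7 with a bond order of 1.55. The path has a single stage.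

Next, the electrons. Which way do they go? Partner A has given up 0.24 e of charge at the transition state, and partner B has taken up 0.24 e of charge at the transition state. On the orbital side, the gap from the HOMO of partner B to the LUMO of partner A at B3LYP-D3(BJ)/def2-SVP, 6.1 eV, is larger than the gap from the HOMO of partner A to the LUMO of partner B at B3LYP-D3(BJ)/def2-SVP, 4.4 eV.

Now for the energies. Unless the sentence names something else, read every energy as free energy (harmonic, 1 atm) at ωB97M-V/def2-TZVP on geometries from B3LYP-D3(BJ)/def2-SVP in the gas phase and every barrier as measured from the separated molecules. Bending comes first: what does each partner pay to reach its transition state shape? The electronic distortion energy of partner B at B3LYP-D3(BJ)/def2-SVP in the gas phase, 7.1 kcal/mol, is smaller than that of partner A, 9.7 kcal/mol. Against that cost stands an electronic interaction energy of -16.7 kcal/mol between the two distorted partners at the transition state at B3LYP-D3(BJ)/def2-SVP in the gas phase.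

So how high is the climb? The calculation gives a barrier of 16.6 kcal/mol in free energy (harmonic, 1 atm) above the separated molecules at ωB97M-V/def2-TZVP//B3LYP-D3(BJ)/def2-SVP in the gas phase.

And where does the step end? It finishes with a reaction energy that comes to -50.4 kcal/mol in free energy (harmonic, 1 atm) between the separate, relaxed molecules of the two sides at ωB97M-V/def2-TZVP//B3LYP-D3(BJ)/def2-SVP in the gas phase.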